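`Fc1cccc([C:3]2=[C:9](C(F)(F)F)[C@@H:6]3CC[C@H:8]2[C:7]3=[O:5])c1>>[O+:5]#[C-:7].Fc1cccc([C:3]2=[CH:8]CC[CH:6]=[C:9]2C(F)(F)F)c1`

`FC(F)(F)[C:9]1=[C:3](c2ccoc2)[C@@H:8]2CC[C@H:6]1[C:7]2=[O:5]>>[O+:5]#[C-:7].FC(F)(F)[C:9]1=[CH:6]CC[CH:8]=[C:3]1c1ccoc1`

Each of the two reactions drawn here, read from left to right, is a cheletropic loss of carbon monoxide from a cyclic ketone to a diene.

Much is shared by the two reactions. Each starts from a bicyclic ketone: a six-membered ring spanned by a one-carbon bridge, and that bridge is a carbonyl group. C7 is the bridge carbon, double-bonded to O5 and joined to the ring at C6 and C8. The ring holds one alkene, the C3-C9 double bond, with C3 bonded to C8 and C9 bonded to C6. Two methylene groups link C6 and C8 through the rest of the ring, and they take no part in the change as drawn. C9 carries a trifluoromethyl group in both reactions.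

Two bonds break, C8-C7 and C6-C7, and C7 and O5 leave as carbon monoxide, with C7-O5 rising to a triple bond. In the ring that remains, C8-C3 rises to a double bond, C9-C6 rises to a double bond, and C3-C9 drops to a single bond.

The one change sits on C3. The 3-fluorophenyl member has a fluorinated benzene ring on that carbon, the 3-furyl member a furan ring. Neither breaking bond touches C3, but C3 is directly bonded to C8, an atom that loses its bond to C7. The second product is a cyclohexadiene, with C3 and C9 as the inner carbons of the diene, each still holding its group.

Electronic energy and the level B3LYP-D3(BJ)/def2-SVP hold for every barrier here; one set of geometries, from the gas phase, serves both media; either member's barrier starts from the reactant at its lowest located minimum; which barrier is the lower is said only for gaps over 1.0 kcal/mol.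

The 3-fluorophenyl member's barrier stands at 35.4 kcal/mol and the 3-furyl member's at 36.6 kcal/mol in the gas phase; between the two lies a gap of 1.2 kcal/mol, the 3-fluorophenyl member being the lower.

The 3-fluorophenyl member comes to a barrier of 36.2 kcal/mol in a conductor-like polarizable continuum model of toluene, the 3-furyl member to one of 37.5 kcal/mol, a gap of 1.3 kcal/mol with the 3-fluorophenyl member as the lower.

With the change of medium the 3-fluorophenyl member's barrier moves by +0.8 kcal/mol and the 3-furyl member's by +0.9 kcal/mol; the gap, the 3-furyl member's barrier less the 3-fluorophenyl member's, goes from +1.2 kcal/mol to +1.3 kcal/mol: a move of 0.1 kcal/mol.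

Among 320 counted pairs that 264 reactions of the class form, a single barrier moves by a median of 1.1 kcal/mol, the gap of a pair by a median of 0.1 kcal/mol, signs left aside; eight of ten gaps keep within 0.3 kcal/mol; of the 131 pairs whose gap is called in the gas phase, the order is kept in the conductor-like model of toluene by 122, turned round by none and too close to call for 9; this pair is one of those counted.

Turning to a further pair of the class, the gap in the gas phase stands for the gap in the conductor-like model of toluene, give or take 0.3 kcal/mol in eight cases of ten; against a gap's 0.1 kcal/mol, a barrier's own median move is 1.1 kcal/mol: twice as much or more; how true the continuum model is lies outside these numbers.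

For this pair the gap's move is 0.1 kcal/mol: within the 0.3 kcal/mol of eight in ten; the pair's order holds: the 3-fluorophenyl member has the lower barrier in the gas phase and in the conductor-like model of toluene.

How often such an estimate holds was counted on some computed cases of the class; for further cases it may hold less often.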